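`CC(=O)/[CH:5]=[N+:4](/C)[O-:6].CC/[CH:1]=[CH:7]/C>>CC[C@H:1]1[C@@H:5](C(C)=O)[N:4](C)[O:6][C@@H:7]1C`

`CC(=O)/[CH:5]=[N+:4](/C)[O-:6].CO/[CH:1]=[CH:7]/C>>CO[C@H:1]1[C@@H:5](C(C)=O)[N:4](C)[O:6][C@@H:7]1C`

The pair shown is made of two reactions of a single class: each time, from left to right as drawn, a 1,3-dipolar cycloaddition of a nitrone to an alkene.

Single change between the two drawings: an ethyl group in the ethyl member, a methoxy group in the methoxy member, bonded through its oxygen. Left-hand side of each member: the one nitrone plus an alkene. The nitrone has C5 double-bonded to N4, an acetyl group on C5, and a methyl group and O6 on N4, with a positive formal charge on N4 and a negative one on O6. The alkene has C1 double-bonded to C7, and C7 carries a methyl group. Right-hand side of each member: one molecule holding a five-membered ring of C1, C5, N4, O6 and C7. Two bonds are new in both members: C5-C1 forms and O6-C7 forms. C5-N4 drops to a single bond, C1-C7 drops to a single bond, and the formal charges on N4 and O6 are gone. The changed group stands directly on C1, an atom whose bonds change: on the left C1 is an alkene carbon, on the right a ring carbon bonded to C5 and C7.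

Which member has the lower, that is the more negative, reaction energy is said only for differences above 1.0 kcal/mol; neither the kind of energy nor the level changes: each number is an electronic reaction energy at B3LYP-D3(BJ)/def2-SVP; reactants and products keep their gas-phase structures, and the solvent model is applied to these in a single-point calculation; either member's reaction energy is a difference between the separate, relaxed molecules of the two sides: right-hand side less left-hand side.

In the gas phase the ethyl member shows a reaction energy of -26.5 kcal/mol, the methoxy member one of -25.9 kcal/mol; the two differ by 0.6 kcal/mol: too close to call.

The ethyl member has a reaction energy of -24.0 kcal/mol in a conductor-like polarizable continuum model of acetonitrile, the methoxy member one of -21.8 kcal/mol: a difference of 2.2 kcal/mol, and the ethyl member lies lower.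

Run the methoxy member's reaction forwards and the ethyl member's backwards, on paper: the energy of that exchange is the methoxy member's reaction energy less the ethyl member's.

On going from the gas phase to the conductor-like model of acetonitrile the reaction energy of the ethyl member shifts by +2.5 kcal/mol, the one of the methoxy member by +4.1 kcal/mol; the difference was +0.6 kcal/mol and becomes +2.2 kcal/mol: a change of 1.6 kcal/mol.

Within the class (542 counted pairs from 654 reactions), signs aside, the median is 4.0 kcal/mol for a reaction energy's shift and 0.7 kcal/mol for a difference's change, and 1.4 kcal/mol bounds the change in eight pairs out of ten; a lower member is named in the gas phase in 389 pairs; in the conductor-like model of acetonitrile that member stays lower in 333, gives way in none, and the call is too close in 56; this pair is one of the pairs counted for the class.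

In the case of one more pair from this class, the difference in the gas phase serves as the estimate in the conductor-like model of acetonitrile, to within 1.4 kcal/mol eight times out of ten; the ranking is kept in 333 of 389 ranked pairs; one reaction energy alone shifts by 4.0 kcal/mol in the median, at least double the 0.7 kcal/mol of a difference; agreement between the two settings is counted; the accuracy of the continuum model is a separate matter.

This pair: a change of 1.6 kcal/mol in the difference, outside the 1.4 kcal/mol that covers eight pairs in ten; no ranking can be given in the gas phase; in the conductor-like model of acetonitrile the ethyl member is the lower.

How often such an estimate holds was counted on some computed cases of the class; for further cases it may hold less often.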